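Question: for the addition of a silyl diazoalkane to methylcyclopropene, what would one forecast from the structures alone for the barrier, the lengths of the forming bonds and the position of the transition state, and what does the calculation give?

The forecaster thought at once of a cycloaddition in which both new bonds close without an intermediate. It reasoned that the small ring of the alkene partner would make its double bond unusually reactive. The forecaster argued that bending the two alkene carbons toward their product shape should cost little energy. From this it concluded that the transition state would lie on the reactant side. The forecaster judged that the reaction would release much energy, and it reasoned that this too should keep both forming bonds long at the saddle point. Diazoalkanes were thought to close their carbon-carbon bond more readily than their nitrogen-carbon bond. The forecaster expected the silyl group and the methyl group to get in each other's way at the carbon-carbon bond, so that this difference should be partly damped. It therefore guessed that the carbon-carbon distance would be somewhat the shorter of the two. For the barrier, the forecaster assumed that a plain alkene would already react at a moderate cost. It reasoned that the small ring and the silyl group should take the barrier down further.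

Now the structures as drawn. To fix the names, partner A is `C[Si](C)(C)[CH:2]=[N+:4]=[N-:3]`, which bears C2, N3 and N4, and partner B is `C[C:5]1=[CH:6]C1`, which bears C5 and C6. C2 carries the trimethylsilyl group and a hydrogen, and it is joined to N4, which is joined to the terminal N3. C5 carries the methyl group, C6 a hydrogen, and both are joined to the methylene carbon of the three-membered ring. The whole change is `C[Si](C)(C)[CH:2]=[N+:4]=[N-:3].C[C:5]1=[CH:6]C1>>C[Si](C)(C)[C@@H:2]1[N:4]=[N:3][C@H:6]2C[C@@:5]12C`. C2-C5 forms and N3-C6 forms. The product `C[C@@]12C[C@@H]1N=N[C@H]2[Si](C)(C)C` has a five-membered ring that shares one edge with the three-membered ring.

The geometry of the saddle point comes next, where the reacting atoms form a ring of five atoms. For the carbon-carbon contact the optimised structure has a C2-C5 distance of 2.31 Å at the transition state. The forecast of 2.30 Å for C2-C5 came out 0.01 Å too short, which counts as a hit. At the other end of the dipole the calculation finds an N3-C6 distance of 2.29 Å. On this second distance, the forecast of 2.50 Å for N3-C6 came out 0.21 Å too long. For scale, the finished ring shows a C2-C5 distance of 1.53 Å at the product end of the path and an N3-C6 distance of 1.45 Å.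

How far have the bonds come at this point? A word on the measures: bond orders are Wiberg bond orders in the IAO basis and charges are IAO charges, at B3LYP-D3(BJ)/def2-SVP. By these measures C2-C5 stands at 30% of its change in bond order at the transition state, and N3-C6 stands at 26% of its change in bond order. Over the pair, the two forming bonds have made 28% of their change in bond order on average. The saddle point also carries a synchronicity of 0.92 at the transition state. As to where it lies along the path, the blind forecast that the transition state would be early holds: the transition state is early.

What remains is the height of the climb. The convention for the energies is this: unless something else is named, an energy here is a free energy (harmonic, 1 atm) at ωB97M-V/def2-TZVP on geometries from B3LYP-D3(BJ)/def2-SVP in the gas phase, and a barrier is counted from the complex of the two partners. The product end lies at a -42.0 kcal/mol reaction energy in free energy (harmonic, 1 atm) between the minima at the two ends of the path at ωB97M-V/def2-TZVP//B3LYP-D3(BJ)/def2-SVP in the gas phase. Other functionals on the same geometries give a 20.2 kcal/mol barrier in free energy (harmonic, 1 atm) above the complex of the two partners at PBE0-D3(BJ)/def2-TZVP//B3LYP-D3(BJ)/def2-SVP in the gas phase and a 24.5 kcal/mol barrier in free energy (harmonic, 1 atm) above the complex of the two partners at ωB97X-D/def2-TZVP//B3LYP-D3(BJ)/def2-SVP in the gas phase. The value to be judged is a 22.5 kcal/mol barrier in free energy (harmonic, 1 atm) above the complex of the two partners at ωB97M-V/def2-TZVP//B3LYP-D3(BJ)/def2-SVP in the gas phase. The blind forecast of 13.0 kcal/mol for the barrier in free energy (harmonic, 1 atm) above the complex of the two partners at ωB97M-V/def2-TZVP//B3LYP-D3(BJ)/def2-SVP in the gas phase came out 9.5 kcal/mol too low.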